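The reactant carries a formyl group on an oxygen atom that stands on a three-membered carbon ring: `O=[CH:9][O:5][CH:3]1CC1>>O=[CH2:9].C1C[C:3]1=[O:5]`. The class of this step gathers steps that start from one molecule, drawn from two public data sets and recomputed alike, in each of which, as here, a carbon-hydrogen bond forms, a carbon-hydrogen bond breaks, a carbon-oxygen bond breaks and a carbon-oxygen single bond becomes a double bond. For the class it counts which bonds change and which of them share an atom, nothing else in the molecule; no member has more than 9 non-hydrogen atoms.

The reactant is cyclopropyl formate, the formate ester of cyclopropanol. Its formyl carbon, C9, bears a doubly bonded oxygen, a hydrogen of its own and the ester oxygen O5. O5 links C9 to the ring carbon C3, which bears H3 and is bonded to the two methylene groups of the ring. The chain C9, O5, C3, H3 runs through the ester link to the hydrogen that moves. In the step, H3 passes from C3 to C9: the C3-H3 bond breaks and the C9-H3 bond forms. The C9-O5 bond breaks in the same step, and O5-C3 rises to a double bond. At the saddle point, the reacting atoms C9, O5, C3 and H3 form a ring of four atoms. One molecule gives two: C9 now bears two hydrogens and its oxygen as formaldehyde, and C3 is the carbonyl carbon of cyclopropanone.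

Electronic energies in the gas phase, barriers from the minimum at the reactant end of the path; both levels on geometries from B3LYP-D3(BJ)/def2-SVP. 80.8 kcal/mol at B3LYP-D3(BJ)/def2-SVP, 82.9 kcal/mol at ωB97M-V/def2-TZVP: this step's barrier moves by +2.1 kcal/mol between the two. Of its class 64 steps are computed alike: for them that move has a median of +2.5 kcal/mol, and eight of ten lie between +1.3 kcal/mol and +4.9 kcal/mol: this step lies inside that span. What carries over to a next step computed alike is the barrier at B3LYP-D3(BJ)/def2-SVP plus the class's median, with an allowance of 2.4 kcal/mol, as an estimate of the barrier at ωB97M-V/def2-TZVP: of the steps counted, eight of ten or more bear that out. This step's own barriers, 80.8 kcal/mol at B3LYP-D3(BJ)/def2-SVP and 82.9 kcal/mol at ωB97M-V/def2-TZVP, differ by 2.1 kcal/mol; with the median added the sum reads 83.3 kcal/mol and misses by 0.4 kcal/mol: within the allowance. The 64 steps counted include this step.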